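Let us begin with the ring of six reacting atoms at the saddle point, and write the reaction beside it on the board: `Fc1c(F)c(F)c(/[CH:2]=[CH:8]\[O:7][CH2:9][CH:4]=[CH2:6])c(F)c1F>>Fc1c(F)c(F)c([C@@H:2]([CH2:6][CH:4]=[CH2:9])[CH:8]=[O:7])c(F)c1F`. We read along the chain of the reactant. C2 carries a benzene ring with five fluorine atoms and is double-bonded to C8, C8 is bonded to O7, O7 to C9, C9 to C4, and C4 is double-bonded to C6. Those are the six atoms. On the product side, C2-C6 forms and O7-C9 breaks. C8-O7 rises to a double bond and C9-C4 rises to a double bond. C2-C8 drops to a single bond, and C4-C6 drops to a single bond. As drawn, from left to right, this step is a Claisen-type [3,3]-sigmatropic rearrangement of an allyl vinyl or allyl aryl ether, sulfide or amine.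

The saddle point and the minima on both sides are optimised at B3LYP-D3(BJ)/def2-SVP in the gas phase, and each other level we take up is a single point on those structures. The calculation has the six atoms in a boat at the saddle point.

So we have two questions on the board. How high is this saddle point above the reactant, and how far does that number differ from level to level? And what does each level give for the step as a whole?

What follows is electronic energy at B3LYP-D3(BJ)/def2-SVP in the gas phase, with each barrier counted from the reactant at its lowest located minimum, wherever nothing else is named. Our starting number is a 31.1 kcal/mol barrier at B3LYP-D3(BJ)/def2-SVP in the gas phase, in electronic energy, above the reactant at its lowest located minimum. For the whole step, the calculation has a reaction energy of -15.1 kcal/mol at B3LYP-D3(BJ)/def2-SVP in the gas phase, in electronic energy, between the reactant and the product, each at its lowest located minimum.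

Now we change the basis set and keep the functional, and we find a 28.9 kcal/mol barrier at B3LYP-D3(BJ)/6-31G(d)//B3LYP-D3(BJ)/def2-SVP in the gas phase, in electronic energy, above the reactant at its lowest located minimum. Beside it stands a reaction energy of -16.1 kcal/mol at B3LYP-D3(BJ)/6-31G(d)//B3LYP-D3(BJ)/def2-SVP in the gas phase, in electronic energy, between the reactant and the product, each at its lowest located minimum. Set against B3LYP-D3(BJ)/def2-SVP, B3LYP-D3(BJ)/6-31G(d)//B3LYP-D3(BJ)/def2-SVP lowers the barrier, counted from the reactant at its lowest located minimum, by 2.2 kcal/mol; both barriers are in electronic energy in the gas phase.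

Keeping that basis set, we take the next level and meet a 33.5 kcal/mol barrier at B3LYP/6-31G(d)//B3LYP-D3(BJ)/def2-SVP in the gas phase, in electronic energy, above the reactant at its lowest located minimum. For reactant and product we write down a reaction energy of -13.1 kcal/mol at B3LYP/6-31G(d)//B3LYP-D3(BJ)/def2-SVP in the gas phase, in electronic energy, between the reactant and the product, each at its lowest located minimum. Set against B3LYP-D3(BJ)/def2-SVP, B3LYP/6-31G(d)//B3LYP-D3(BJ)/def2-SVP raises the barrier, counted from the reactant at its lowest located minimum, by 2.4 kcal/mol; both barriers are in electronic energy in the gas phase.

Next we return to the basis set of the optimisation with a new functional, and the board gets a 39.1 kcal/mol barrier at ωB97X-D/def2-SVP//B3LYP-D3(BJ)/def2-SVP in the gas phase, in electronic energy, above the reactant at its lowest located minimum. Beneath it we note a reaction energy of -17.8 kcal/mol at ωB97X-D/def2-SVP//B3LYP-D3(BJ)/def2-SVP in the gas phase, in electronic energy, between the reactant and the product, each at its lowest located minimum. Set against B3LYP-D3(BJ)/def2-SVP, ωB97X-D/def2-SVP//B3LYP-D3(BJ)/def2-SVP raises the barrier, counted from the reactant at its lowest located minimum, by 8.0 kcal/mol; both barriers are in electronic energy in the gas phase.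

That functional stays for the final level, with a new basis set, and there we have a 36.8 kcal/mol barrier at ωB97X-D/6-311+G(d,p)//B3LYP-D3(BJ)/def2-SVP in the gas phase, in electronic energy, above the reactant at its lowest located minimum. The step as a whole comes with a reaction energy of -18.6 kcal/mol at ωB97X-D/6-311+G(d,p)//B3LYP-D3(BJ)/def2-SVP in the gas phase, in electronic energy, between the reactant and the product, each at its lowest located minimum. Set against B3LYP-D3(BJ)/def2-SVP, ωB97X-D/6-311+G(d,p)//B3LYP-D3(BJ)/def2-SVP raises the barrier, counted from the reactant at its lowest located minimum, by 5.7 kcal/mol; both barriers are in electronic energy in the gas phase.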